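`CC(=O)/[CH:2]=[CH:1]/[CH:3]=[CH2:9].CCC[CH:8]=[O:7]`

Question: what changes in the addition of an aldehyde to the diene `C=C/C=C/C(C)=O` when the propyl group on the aldehyde carbon C8 gives way to a 2-chlorophenyl group?

Answer: as drawn, the diene `CC(=O)/[CH:2]=[CH:1]/[CH:3]=[CH2:9]` carries an acetyl group on C2 and ends in the methylene carbon C9. The aldehyde partners are `CCC[CH:8]=[O:7]` and `Clc1ccccc1[CH:8]=[O:7]`, and the varied group sits directly on C8. The propyl member is `CC(=O)/[CH:2]=[CH:1]/[CH:3]=[CH2:9].CCC[CH:8]=[O:7]>>CCC[C@@H:8]1[CH2:9][CH:3]=[CH:1][C@H:2](C(C)=O)[O:7]1`, and the 2-chlorophenyl member is `CC(=O)/[CH:2]=[CH:1]/[CH:3]=[CH2:9].Clc1ccccc1[CH:8]=[O:7]>>CC(=O)[C@@H:2]1[CH:1]=[CH:3][CH2:9][C@H:8](c2ccccc2Cl)[O:7]1`.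

Two bonds form, C9-C8 and C2-O7. C8 is thus an atom that gains a bond, and O7 is its neighbour. Along the way C8-O7, C9-C3 and C1-C2 each drop to a single bond, and C3-C1 rises to a double bond.

What does the exchange on C8 do to the barrier, how far has each new bond come at the transition state, and where does the step end?

Throughout, unless something else is named, an energy here is an electronic energy at ωB97M-V/def2-TZVP on geometries from B3LYP-D3(BJ)/def2-SVP in the gas phase and a barrier is counted from the separated molecules. In the calculation, going from the 2-chlorophenyl member to the propyl member raises the barrier in electronic energy above the separated molecules at ωB97M-V/def2-TZVP//B3LYP-D3(BJ)/def2-SVP in the gas phase by 4.1 kcal/mol, from 22.6 kcal/mol to 26.7 kcal/mol.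

For the propyl member the reacting atoms form a ring of six atoms, endo, with the acetyl carbonyl group s-cis to the C1-C2 double bond. For the 2-chlorophenyl member they form a ring of six atoms, endo, with the acetyl carbonyl group s-cis to the C1-C2 double bond.

In what comes next, the bond orders are of Wiberg's kind, in the IAO basis, at B3LYP-D3(BJ)/def2-SVP. How far has C9-C8, the bond at the varied carbon, come? The two members are about the same in the mean share of their change in bond order that the two forming bonds have made and the share of its change in bond order that C9-C8 has made, all at the transition state.

The next bond to ask about is C2-O7, which closes at the oxygen on C8. The share of its change in bond order that C2-O7 has made at the transition state of the propyl member, 34%, is smaller than that at the transition state of the 2-chlorophenyl member, 40%. Inside the propyl member, C9-C8 is further along than C2-O7 at the transition state of the propyl member.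

How evenly do the two new bonds change? The synchronicity at the transition state of the 2-chlorophenyl member, 0.87, is larger than that at the transition state of the propyl member, 0.79. Where on the path does the saddle point lie? The transition state is central in both members.

Where does the step end? The reaction energy in electronic energy between the separate, relaxed molecules of the two sides at ωB97M-V/def2-TZVP//B3LYP-D3(BJ)/def2-SVP in the gas phase for the 2-chlorophenyl member, -22.9 kcal/mol, is higher than that for the propyl member, -25.8 kcal/mol.

Back at the barrier, the barrier in electronic energy above the separated molecules at B3LYP-D3(BJ)/def2-SVP in the gas phase for the propyl member, 21.8 kcal/mol, is higher than that for the 2-chlorophenyl member, 17.8 kcal/mol.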